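Notes to self, reading the groups off the drawing: in `CC(C)O[C:9]1=[CH:11][C@H:7]2[CH2:3][CH2:5][C@@H:1]1[C:2](C#N)=[C:4]2C#N`, C9 carries the isopropoxy group through its oxygen, and C2 and C4 carry one cyano group each. C1 and C7 are the two bridgeheads, each holding one hydrogen. C1 is bonded to C9 and C2, and C7 is bonded to C11 and C4, so both bridgeheads have a substituted alkene carbon right beside them. C11 holds one hydrogen, and C3 and C5 are plain methylene carbons with no substituent.

The whole step: `CC(C)O[C:9]1=[CH:11][C@H:7]2[CH2:3][CH2:5][C@@H:1]1[C:2](C#N)=[C:4]2C#N>>CC(C)O[c:9]1[cH:11][cH:7][c:4](C#N)[c:2](C#N)[cH:1]1.[CH2:3]=[CH2:5]`.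

As drawn, from left to right, this step is a retro-Diels-Alder loss of an alkene from a bicyclooctadiene to an arene.

Three two-carbon bridges join C1 and C7. C11-C9 and C2-C4 are drawn as double bonds, and C5-C3 is drawn as a single bond. Nothing forms as drawn. C7-C3 breaks and C1-C5 breaks, which cuts the saturated bridge away from both bridgeheads. That bridge leaves as ethene, `[CH2:3]=[CH2:5]`, and C5-C3 rises to a double bond. In the remaining ring, C7-C11, C7-C4, C9-C1 and C1-C2 each gain double-bond character, while C11-C9 and C2-C4 go from drawn double bonds to arene ring bonds.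

What is new in `CC(C)O[c:9]1[cH:11][cH:7][c:4](C#N)[c:2](C#N)[cH:1]1` is the benzene ring, six carbons in all. Its isopropoxy group stands on C9, para to the cyano group on C4 and meta to the cyano group on C2. The two cyano groups are neighbours, and C1, C7 and C11 each bear one hydrogen.

Barriers from the reactant at its lowest located minimum, in electronic energy, in the gas phase, on geometries optimised at B3LYP-D3(BJ)/def2-SVP. -2.7 kcal/mol: by so much this step's barrier moves from B3LYP-D3(BJ)/def2-SVP, 31.5 kcal/mol, to B3LYP-D3(BJ)/def2-TZVP, 28.8 kcal/mol. Of its class 78 steps are computed alike: for them that move has a median of -2.5 kcal/mol, and eight of ten lie between -2.8 kcal/mol and -2.1 kcal/mol: this step lies inside that span. The barrier at B3LYP-D3(BJ)/def2-SVP with the class's median added came within 0.4 kcal/mol of the barrier at B3LYP-D3(BJ)/def2-TZVP in eight of ten or more of these steps: allow for as much on a next step of the class. On this step itself 31.5 kcal/mol with the median added gives 29.0 kcal/mol, 0.2 kcal/mol from the 28.8 kcal/mol at B3LYP-D3(BJ)/def2-TZVP: within that allowance. B3LYP-D3(BJ)/def2-TZVP puts this step's barrier too low: on the same geometries ωB97M-V/def2-TZVP gives 37.7 kcal/mol.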